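The bonds to be made run between these two molecules, `COC(=O)[CH:5]=[N+:4]=[N-:8]` and `c1cc(C[C:9]#[CH:1])co1`: C5 and N8 of the one each have to bind to C9 or C1 of the other, and as drawn, no bond breaks outright. Let us read the atoms on the board. C5 carries the ester group and a hydrogen. N4 stands in the middle of the chain with a formal plus charge, and N8 stands at its end with a formal minus charge. On the other molecule, C9 carries the methylene group that leads to the furan ring, and C1 carries a hydrogen. A triple bond joins C9 and C1.

Whichever way the atoms pair up, two bonds form and a ring of five atoms closes, made of C5, N4, N8, C9 and C1. C5-N4 drops to a single bond, and the triple bond between C9 and C1 becomes a double bond.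

The fork lies in the pairing. Here is one way: `COC(=O)[CH:5]=[N+:4]=[N-:8].c1cc(C[C:9]#[CH:1])co1>>COC(=O)[C@@H:5]1[N:4]=[N:8][CH:1]=[C:9]1Cc1ccoc1`. C5-C9 and N8-C1 form, and the substituted carbon C9 ends up bonded to the carbon C5. This gives the name of the substituted carbon at carbon path. Here is the other way: `COC(=O)[CH:5]=[N+:4]=[N-:8].c1cc(C[C:9]#[CH:1])co1>>COC(=O)[C@@H:5]1[N:4]=[N:8][C:9](Cc2ccoc2)=[CH:1]1`. C5-C1 and N8-C9 form, and the substituted carbon C9 ends up bonded to the nitrogen N8, which names the substituted carbon at nitrogen path. The two products are therefore isomers, `COC(=O)[C@@H]1N=NC=C1Cc1ccoc1` and `COC(=O)[C@H]1C=C(Cc2ccoc2)N=N1`.

We have three questions on the board. How far apart are the reacting atoms at each saddle point? How high is each barrier? And does anything set the two transition states apart?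

Let us begin with the substituted carbon at carbon path. The reacting atoms form a ring of five atoms, and the carbonyl group on C5 is s-trans, with its oxygen on the side of its bond to C5 away from the double bond C5-N4. The optimised structure has lengths of 2.24 Å for C5-C9 and 2.21 Å for N8-C1 at the transition state of the substituted carbon at carbon path. Now we turn to the substituted carbon at nitrogen path, which has its own ring of five reacting atoms and its own s-trans carbonyl group. Here we find lengths of 2.20 Å for C5-C1 and 2.27 Å for N8-C9 at the transition state of the substituted carbon at nitrogen path.

Next we need our terms for the electrons: charges are IAO charges and bond orders are Wiberg bond orders in the IAO basis, at B3LYP-D3(BJ)/def2-SVP. And where do these two saddle points stand along their paths? In the calculation, the transition state is early in both paths.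

Now for the heights. Energies are given in electronic energy at ωB97M-V/def2-TZVP//B3LYP-D3(BJ)/def2-SVP in the gas phase and a barrier is counted from the separated molecules, unless something else is named. We can set both barriers on the board in one line: the barrier in electronic energy above the separated molecules at ωB97M-V/def2-TZVP//B3LYP-D3(BJ)/def2-SVP in the gas phase on the substituted carbon at carbon path, 18.5 kcal/mol, and that on the substituted carbon at nitrogen path, 18.7 kcal/mol, are about the same. How far apart do those two barriers lie? The barrier in electronic energy above the separated molecules at ωB97M-V/def2-TZVP//B3LYP-D3(BJ)/def2-SVP in the gas phase of the substituted carbon at nitrogen path and that of the substituted carbon at carbon path lie 0.2 kcal/mol apart, which counts as about the same. So we come to the verdict, and the substituted carbon at carbon path and the substituted carbon at nitrogen path lie too close to name a winner.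

What about the atoms at the reacting ends of the ester-bearing molecule? The two paths are about the same in the charge on C5 and the charge on N8, all at the transition state. That leaves the two carbons of the alkyne partner to read. The calculation has C9 with a charge of -0.04 e at the transition state of the substituted carbon at carbon path and C1 with a charge of -0.25 e. The rival saddle point carries C9 with a charge of -0.04 e at the transition state of the substituted carbon at nitrogen path and C1 with a charge of -0.23 e.

We still have the two ring products to place against the starting molecules. The reaction energy in electronic energy between the separate, relaxed molecules of the two sides at ωB97M-V/def2-TZVP//B3LYP-D3(BJ)/def2-SVP in the gas phase on the substituted carbon at carbon path, -49.8 kcal/mol, and that on the substituted carbon at nitrogen path, -49.1 kcal/mol, are about the same. One last reading of the barriers remains on the board. The barrier in electronic energy above the separated molecules at B3LYP-D3(BJ)/def2-SVP in the gas phase on the substituted carbon at carbon path, 13.4 kcal/mol, and that on the substituted carbon at nitrogen path, 13.9 kcal/mol, are about the same.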